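`CC(=O)O/[CH:2]=[CH:3]/[CH:4]=[CH2:9].O=C[C:6](Cl)=[CH2:7]`

The ring in which the bonds change has six atoms, C2, C3, C4 and C9 from one reactant and C6 and C7 from the other, as the drawn step shows: `CC(=O)O/[CH:2]=[CH:3]/[CH:4]=[CH2:9].O=C[C:6](Cl)=[CH2:7]>>CC(=O)O[C@@H:2]1[CH:3]=[CH:4][CH2:9][C@:6](Cl)(C=O)[CH2:7]1`. The step drawn here, read from left to right, is a Diels-Alder reaction. C2 carries the ester oxygen, and C6 carries chlorine and the formyl group. C9-C6 and C2-C7 are the two new bonds. C3-C2 drops to a single bond, C9-C4 drops to a single bond and C6-C7 drops to a single bond, while C4-C3 rises to a double bond. The transition state is endo, with formyl as the reference group, and s-cis at the carbonyl group on C6.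

How high is the barrier of this step? And how far does the answer move with the kind of energy and with the level of theory? For what follows, the level is ωB97M-V/def2-TZVP//B3LYP-D3(BJ)/def2-SVP in the gas phase, the energies are given in electronic energy and a barrier is counted from the separated molecules, unless something else is named. On that footing, the calculation places the step at a barrier of 15.1 kcal/mol at ωB97M-V/def2-TZVP//B3LYP-D3(BJ)/def2-SVP in the gas phase, in electronic energy, above the separated molecules.

Zero-point energy is the vibrational energy that a molecule retains even in its lowest vibrational state. With this term, the step stands at a barrier of 16.9 kcal/mol at ωB97M-V/def2-TZVP//B3LYP-D3(BJ)/def2-SVP in the gas phase, in electronic energy with zero-point energy, above the separated molecules. Next comes a barrier of 16.1 kcal/mol at ωB97M-V/def2-TZVP//B3LYP-D3(BJ)/def2-SVP in the gas phase, in enthalpy, above the separated molecules. The free energies open with a barrier of 30.5 kcal/mol at ωB97M-V/def2-TZVP//B3LYP-D3(BJ)/def2-SVP in the gas phase, in free energy (harmonic, 1 atm), above the separated molecules. The treatment of the low modes then leads to a barrier of 31.2 kcal/mol at ωB97M-V/def2-TZVP//B3LYP-D3(BJ)/def2-SVP in the gas phase, in free energy (low modes after Grimme, 1 atm), above the separated molecules. The standard state is the remaining choice. One of its two values is a barrier of 28.6 kcal/mol at ωB97M-V/def2-TZVP//B3LYP-D3(BJ)/def2-SVP in the gas phase, in free energy (harmonic, 1 M), above the separated molecules, and the other is a barrier of 29.3 kcal/mol at ωB97M-V/def2-TZVP//B3LYP-D3(BJ)/def2-SVP in the gas phase, in free energy (low modes after Grimme, 1 M), above the separated molecules.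

The next comparison keeps the structures and varies the method applied to them. With the saddle point and the minima on both sides kept as optimised at B3LYP-D3(BJ)/def2-SVP, the barrier in electronic energy above the separated molecules in the gas phase comes to 8.2 kcal/mol at B3LYP-D3(BJ)/def2-SVP, 11.0 kcal/mol at M06-2X/6-31G(d), 14.3 kcal/mol at M06-2X/def2-TZVP, 9.5 kcal/mol at PBE0-D3(BJ)/def2-TZVP and 15.1 kcal/mol at ωB97M-V/def2-TZVP. Shifts against the geometry's own level come next. First, in electronic energy in the gas phase, the change from B3LYP-D3(BJ)/def2-SVP to M06-2X/6-31G(d)//B3LYP-D3(BJ)/def2-SVP raises the barrier, counted from the separated molecules, by 2.8 kcal/mol. Then, in electronic energy in the gas phase, the change from B3LYP-D3(BJ)/def2-SVP to M06-2X/def2-TZVP//B3LYP-D3(BJ)/def2-SVP raises the barrier, counted from the separated molecules, by 6.1 kcal/mol. Finally, in electronic energy in the gas phase, the change from B3LYP-D3(BJ)/def2-SVP to PBE0-D3(BJ)/def2-TZVP//B3LYP-D3(BJ)/def2-SVP raises the barrier, counted from the separated molecules, by 1.3 kcal/mol.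

What remains is where the step leads: the product, `CC(=O)O[C@@H]1C=CC[C@](Cl)(C=O)C1`. The step shows a reaction energy of -40.5 kcal/mol at B3LYP-D3(BJ)/def2-SVP in the gas phase, in electronic energy, between the minima at the two ends of the path. The calculation returns a reaction energy of -44.7 kcal/mol at ωB97M-V/def2-TZVP//B3LYP-D3(BJ)/def2-SVP in the gas phase, in electronic energy, between the minima at the two ends of the path.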